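I start from the drawing: `N1(C(=O)C)CCCN(CC1)c1c[cH:2][cH:5][c:9](c1)Nc1nccc(-c2c[nH]c3c2cccn3)n1.[CH3:1]>>N1(C2C=[C:9](Nc3nccc(-c4c5cccnc5[nH]c4)n3)[C@@H:5]([CH:2]C=2)[CH3:1])CCCN(C(C)=O)CC1`.

The forecaster thought first of the balance. Losing part of the ring's aromatic character should cost energy, and the strong new sigma bond should repay that cost.

The change drawn is an attack of a small carbon radical on a carbon of a six-membered aromatic ring.

I fix the atoms before going on. The new bond joins C5 to the methyl carbon C1. In the substrate C5 is bonded to C2 and C9 in the ring. C9 carries the amino nitrogen that links this ring to a pyrimidine. In the product C5 bears C1 and a hydrogen, and C2-C5 and C5-C9 are drawn as single bonds. That reading stands. Now the forecast.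

The forecaster judged the methyl radical small and only weakly philic. It expected neither size nor polarity to count for much. The forecaster reasoned that attack at C5 would put the unpaired electron on C2, C9 and the carbon para to C5. It reasoned that both nitrogen substituents would then sit on spin-bearing carbons. The forecaster expected their lone pairs to delocalize the radical. That should stabilize the adduct and, to a lesser extent, the transition state. The forecaster reasoned that the two donor groups should lower the barrier of the parent addition to unsubstituted benzene. The neighbouring secondary amine should hinder attack only slightly, and its pyrimidinyl group could rotate away. The forecaster expected an early transition state. It expected the forming bond to remain long, well beyond a normal single bond. It reasoned that a mildly more favourable reaction should push that bond slightly longer than in the parent case.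

I turn to the calculation.

Both energies and geometries stem from the neural network potential OrbMol v2.

The scale is gas-phase electronic energy, from the isolated molecules.

How high is the climb? The calculation returns a barrier that comes to 7.9 kcal/mol. The barrier rests on a single initial conformer.

The blind forecast of 6.5 kcal/mol for the barrier lies 1.4 kcal/mol under the calculated value.

Next comes a reaction energy that comes to -17.9 kcal/mol between the separate, relaxed molecules of both sides.

I move to geometry and take the two ring bonds at C5. I find C2-C5 of length 1.38 Å at the start of the path and C5-C9 at 1.40 Å at the path's reactant end. Then I find a C2-C5 distance of 1.41 Å at the transition state and C5-C9 at 1.42 Å at the saddle. Then come C2-C5 at 1.50 Å at the path's product end and C5-C9 at 1.51 Å at the product end.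

Now the new bond. I read C5-C1 at 1.54 Å at the path's end. Beside it stands C5-C1 at 2.21 Å in the transition structure.

The guess of 2.32 Å for C5-C1 is 0.11 Å longer than the calculated value. The potential approximates ωB97M-V with def2-TZVPD. The energy of the separated reactants was raised by four tenths of a kcal/mol, to agree with DFT on like steps.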